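`COC(=O)[CH:8]=[N+:1]=[N-:7].C[C:3]#[C:4]C`

What does the group on C8 do to the step in which `COC(=O)[CH:8]=[N+:1]=[N-:7]` and `CC#CC` close a five-membered ring, when a methyl group stands there in place of the methoxycarbonyl group?

The single change is that group: `COC(=O)[CH:8]=[N+:1]=[N-:7]` carries the methoxycarbonyl group on C8, `C[CH:8]=[N+:1]=[N-:7]` carries a methyl group on C8, and the partner `CC#CC` is the same in both reactions. With labels, the methoxycarbonyl member is `COC(=O)[CH:8]=[N+:1]=[N-:7].C[C:3]#[C:4]C>>COC(=O)[C@@H:8]1[N:1]=[N:7][C:4](C)=[C:3]1C` and the methyl member is `C[CH:8]=[N+:1]=[N-:7].C[C:3]#[C:4]C>>C[C@@H:8]1[N:1]=[N:7][C:4](C)=[C:3]1C`. In each, C8-C3 forms, N7-C4 forms, C8-N1 drops to a single bond, and C3-C4 drops from a triple to a double bond. The varied group sits directly on C8, an atom that takes a new bond. Three questions are open. How high is the barrier in each member? How far has each new bond come at the transition state, and how evenly? Where does each reaction end?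

For the energies below, unless something else is named, barriers are counted from the separated molecules and given in electronic energy, in the gas phase, at ωB97M-V/def2-TZVP//B3LYP-D3(BJ)/def2-SVP. Across the pair, from the methyl member to the methoxycarbonyl member the barrier in electronic energy above the separated molecules at ωB97M-V/def2-TZVP//B3LYP-D3(BJ)/def2-SVP in the gas phase goes up by 3.9 kcal/mol, from 18.1 kcal/mol to 22.0 kcal/mol.

Now the two transition states. In each, the reacting atoms form a ring of five atoms. The methoxycarbonyl member is s-trans there: the oxygen of the non-reacting carbonyl group on C8 lies on the side of its bond to C8 away from the double bond C8-N1. For the bonds, bond orders are Wiberg bond orders in the IAO basis, at B3LYP-D3(BJ)/def2-SVP. Attention goes to C8-C3, the new bond on the atom that bears the changed group. How far has it come in each member, and how far has N7-C4, the new bond at the other end of the ring? The two members are about the same in the mean share of their change in bond order that the two forming bonds have made, the share of its change in bond order that C8-C3 has made and the share of its change in bond order that N7-C4 has made, all at the transition state. As for the place of the saddle point on the path, the transition state is early in both members.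

How evenly do the two new bonds change? The synchronicity at the transition state of the methyl member, 0.88, is smaller than that at the transition state of the methoxycarbonyl member, 0.97.

Where does the step end? The reaction energy in electronic energy between the separate, relaxed molecules of the two sides at ωB97M-V/def2-TZVP//B3LYP-D3(BJ)/def2-SVP in the gas phase for the methyl member, -57.9 kcal/mol, is lower than that for the methoxycarbonyl member, -47.9 kcal/mol.

Back to the barriers for a moment: the barrier in electronic energy above the separated molecules at B3LYP-D3(BJ)/def2-SVP in the gas phase for the methoxycarbonyl member, 17.7 kcal/mol, is higher than that for the methyl member, 15.0 kcal/mol.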